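What happens when a furan with a cyano group meets cyanoacetylene, and how high is the barrier of that step?

Let us begin with the groups on the reacting atoms, reading them from the labelled drawing: `N#C[c:6]1[cH:3][cH:2]o[cH:4]1.N#C[C:9]#[CH:8]>>N#C[C:6]1=[CH:3][C@@H:2]2O[C@H:4]1[C:9](C#N)=[CH:8]2`. As drawn, from left to right, this step is a Diels-Alder reaction with an alkyne as the dienophile.

The left-hand molecule, `N#C[c:6]1[cH:3][cH:2]o[cH:4]1`, is a furan: a five-membered ring of one oxygen and the four carbons C2, C3, C6 and C4. The oxygen is bonded to C2 and C4, the two ends of the diene, and each of these carbons carries one hydrogen. A cyano group sits on C6, which is the ring neighbour of C4. The ring neighbour of C2 is C3, which carries a hydrogen. The partner, `[CH:8]#[C:9]C#N`, is cyanoacetylene: its alkyne carbon C8 carries a hydrogen, and its alkyne carbon C9 carries a cyano group.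

Two bonds form in this step. C2-C8 joins the hydrogen-bearing alkyne carbon to C2, and C4-C9 joins the cyano-bearing alkyne carbon to C4. No bond breaks. Written with alternating bonds, the furan has its double bonds at C2-C3 and C6-C4; each of these drops to a single bond, and C3-C6 rises to a double bond. The triple bond C8-C9 becomes a double bond.

New in the product, `N#C[C:6]1=[CH:3][C@H:2]2[CH:8]=[C:9](C#N)[C@@H:4]1O2`, is a six-membered carbon ring with the oxygen as a bridge between C2 and C4, and C4 now has both cyano-bearing carbons, C6 and C9, as neighbours.

Both barriers are electronic energies in the gas phase, counted from the separated molecules, on geometries from B3LYP-D3(BJ)/def2-SVP. -0.5 kcal/mol: by so much this step's barrier moves from M06-2X/def2-TZVP, 24.4 kcal/mol, to ωB97M-V/def2-TZVP, 23.9 kcal/mol. Over 78 steps of the class, computed alike, that change has a median of +0.1 kcal/mol; its middle eight tenths run from -0.5 kcal/mol to +0.7 kcal/mol: this step lies at the lower edge of that span. A small median move, +0.1 kcal/mol: what counts on a next step of this class computed alike is the allowance, 0.6 kcal/mol around the barrier at M06-2X/def2-TZVP with the median added: it held in eight of ten or more of these steps. On this step itself 24.4 kcal/mol with the median added gives 24.5 kcal/mol, 0.6 kcal/mol from the 23.9 kcal/mol at ωB97M-V/def2-TZVP: within that allowance; without the median added the miss is 0.5 kcal/mol; this step is one of the 78 steps counted.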